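For the step `C=C[C:6]#[N+:1][O-:3].COC[C:9](C(F)F)=[O:5]>>C=C[C:6]1=[N:1][O:3][C@@:9](COC)(C(F)F)[O:5]1`, how far along its path does the saddle point lie, how does that position go with the reaction energy, and does this step go with its class?

C6-O5 and O3-C9 have to be made, and the drawings mark no bond as broken outright. C6-N1 drops to a double bond, and O5-C9 drops to a single bond. N1-O3 is drawn as a single bond on both sides. The step drawn here, read from left to right, is a 1,3-dipolar cycloaddition of a nitrile oxide to a carbonyl group.

The nitrile oxide is a chain of three atoms, C6, N1 and O3. C6 is triple-bonded to N1, N1 carries a formal positive charge, and O3, bound to N1 alone, carries a formal negative charge. C6 has one further substituent, a vinyl group, whose carbon-carbon double bond appears unchanged in the product. The other reactant is a ketone, with C9 as its carbonyl carbon and O5 as its carbonyl oxygen. O5 is bound to C9 alone. C9 bears two different groups: a methoxymethyl group, attached through its methylene carbon, and a difluoromethyl group, whose carbon holds one hydrogen and two fluorine atoms. Neither reactant contains a ring.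

The new connections join the ends of the chain to the two atoms of the carbonyl group: the carbon end C6 bonds to the carbonyl oxygen O5, and the oxygen end O3 bonds to the carbonyl carbon C9. So the chain and the carbonyl group close a five-membered ring, which runs C6, N1, O3, C9, O5. At the saddle point the reacting atoms form a ring of five atoms.

In the product, C6 is bound to N1 by a double bond, to O5 by a single bond, and to the vinyl group. N1 carries no formal charge, and neither does O3, which is now bound to N1 and C9. C9 holds four different substituents: O3, O5, the methoxymethyl group and the difluoromethyl group. So C9 is a stereocentre, and the product is drawn with one configuration there.

At B3LYP-D3(BJ)/def2-SVP in the gas phase: electronic energies, counted from the complex of the two partners; a bond's progress is the share made of its change in Wiberg bond order between the path's two ends. 15.5 kcal/mol up to the saddle point, -27.3 kcal/mol from end to end of the path. The saddle point has C6-O5 at 2.00 Å (bond order 0.29) and O3-C9 at 2.10 Å (bond order 0.29). The 50 steps of its class, computed alike, have a median of 30% for how far the two forming bonds have come at the saddle point, and eight of ten lie between 27% and 31%; here it is 29% on the mean: this step lies inside that span. Halved at the median of their reaction energies, -28.4 kcal/mol, these steps show a median of 29% at the saddle points of the more downhill half and of 31% in the other half: in this class the bonds have come less far at the saddle points of the more downhill steps; this step is of the less downhill half. Over 154 classes computed alike the classes' saddle points lie at a median of 26% in the most downhill third of the classes, by their median reaction energies (-108.0 kcal/mol to -35.0 kcal/mol), of 39% in the middle third and of 51% in the third at the uphill end (-10.0 kcal/mol to +38.3 kcal/mol); this step's class, at -28.4 kcal/mol, stands in the middle third; for related steps textbooks know this direction, the more downhill the earlier the saddle point, as the Hammond postulate. On a next step of this step's class allow for 3 points to either side of the class's median: eight of ten or more of its steps lie within that; less far the more downhill that next step is. With the geometries unchanged, a better level, ωB97M-V/def2-TZVP, gives this step a reaction energy of -36.8 kcal/mol. At ωB97M-V/def2-TZVP the median reaction energy for this step's class would be about -38 kcal/mol in place of -28.4 kcal/mol.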